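Start with what you can read off the two structures, and look at what sits on each reacting atom. The nitrile imine is `[CH:9]#[N+:6][NH-:1]`, a chain of three atoms. Its end carbon C9 carries one hydrogen, the middle atom N6 carries the formal plus charge and no hydrogen, and the other end, N1, carries one hydrogen and the formal minus charge. The imine is `CC/[CH:4]=[N:7]/c1ccccc1`. Its carbon C4 bears an ethyl group and a hydrogen, and its nitrogen N7 bears a phenyl ring. Now write the whole step down: `[CH:9]#[N+:6][NH-:1].CC/[CH:4]=[N:7]/c1ccccc1>>CC[C@H:4]1[NH:1][N:6]=[CH:9][N:7]1c1ccccc1`.

The step drawn here, read from left to right, is a 1,3-dipolar cycloaddition of a nitrile imine to an imine.

Read the right-hand side atom by atom. Two bonds form, C9-N7 and N1-C4, and they close a five-membered ring that runs C4, N1, N6, C9, N7. C9-N6 is drawn triple on the left and double on the right, and N7-C4 is drawn double on the left and single on the right. The ethyl group stays on C4, the phenyl ring stays on N7, and N1 keeps its hydrogen. The formal charges of the left-hand side are gone from the product as drawn. So you have two new bonds to follow, each joining one end of the chain to one end of the imine.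

The drawing leaves two things open: where the transition state lies on the path, and how the two new bonds change relative to each other. From here on you need the calculation. Unless something else is named, an energy here is an electronic energy at B3LYP-D3(BJ)/def2-SVP in the gas phase and a barrier is counted from the complex of the two partners. The bond orders are of Wiberg's kind, in the IAO basis and the charges are IAO charges.

Where, then, does the transition state lie? 24% of the stretch of the path in which the bonds change lies before the transition state.

Now put your eye on C9 and N7, and then on N1 and C4. 25% of the way along the stretch of the path in which the bonds change, the electronic energy at B3LYP-D3(BJ)/def2-SVP in the gas phase lies 9.7 kcal/mol above the complex of the two partners; C9-N7 measures 2.00 Å (bond order 0.37), N1-C4 measures 2.51 Å (0.14).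

The climb to the saddle point costs a barrier of 9.7 kcal/mol at B3LYP-D3(BJ)/def2-SVP in the gas phase, in electronic energy, above the complex of the two partners. Beside it stands a barrier of 10.8 kcal/mol at ωB97M-V/def2-TZVP//B3LYP-D3(BJ)/def2-SVP in the gas phase, in electronic energy, above the complex of the two partners.

How far have the forming bonds changed at the transition state? At the transition state the two forming bonds stand, on average, at 23% of their change in bond order; under 40% counts as early and over 60% as late, so it is early; the per cent of the stretch measures something else, the place on the way.

Do C9-N7 and N1-C4 change at once or one after the other? Along the path N1-C4 lags behind C9-N7. Mark two places on your sketch of the path. C9-N7 is half changed at 33% of the stretch of the path in which the bonds change, and N1-C4 is half changed at 64% of that stretch. The path runs in one stage.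

Go on along the path and look again at C9-N7 and N1-C4. 74% of the way along the stretch of the path in which the bonds change, the electronic energy at B3LYP-D3(BJ)/def2-SVP in the gas phase lies 18.1 kcal/mol below the complex of the two partners; C9-N7 measures 1.45 Å (bond order 0.97), N1-C4 measures 1.93 Å (0.66). At 74% of that stretch the path is not yet at its end: the energy there lies 32.3 kcal/mol above the minimum at the product end of the path. The step as a whole has a reaction energy of -50.4 kcal/mol at B3LYP-D3(BJ)/def2-SVP in the gas phase, in electronic energy, between the minima at the two ends of the path.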